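How high is the barrier for `COC(=O)C[C:5]1=[C:1](C(F)(F)F)[N:8](C)[C:7](=[O:2])[C:6]1=O>>COC(=O)C[C:5](/[C:1](C(F)(F)F)=[N:8]/C)=[C:6]=O.[C-:7]#[O+:2]`, and what does its transition state look like?

The first thing the forecaster thought on seeing these structures was that the link between the two carbonyl carbons C7 and C6 would be weak and polarised. The forecaster reasoned that the ketene at C6 could form as soon as this bond lengthened, so it expected C7-C6 to be stretched a long way at the transition state. The forecaster judged N8-C7 to be an amide linkage with partial double-bond character. It argued that N8 would gain compensation only when its lone pair swung into the new N8-C1 double bond, and it expected N8-C7 to be only moderately stretched.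

The step drawn here, read from left to right, is a loss of carbon monoxide from a pyrrole-2,3-dione to an imidoylketene.

Let us slow down and read the drawing with care. The ring on the left of your arrow has five atoms: C5, C1, N8, C7 and C6. C7 carries O2 and stands between N8 and C6. A methyl group sits on N8, the trifluoromethyl group sits on C1, and the side chain with the ester group sits on C5. On the right of the arrow the ring is open, and C7 and O2 stand alone as carbon monoxide. N8-C7 and C7-C6 break in this step. N8-C1 rises to a double bond, C6-C5 rises to a double bond, C7-O2 rises to a triple bond, and C5-C1 drops to a single bond. C6 keeps its oxygen and becomes the ketene carbon.

Now to the energy, as the forecaster saw it. The forecaster argued that losing a stable molecule of carbon monoxide from an electron-poor dione ring should be reasonable in energy. It expected a real cost as well, since two ring bonds would be given up. The forecaster weighed the two and guessed a figure for the barrier. The forecaster concluded that the transition state should sit around the middle of the path, since one bond would be stretched a long way and the other only moderately.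

We will take the bonds one at a time and come to your barrier at the end. The calculation locates a transition state for this step with a single imaginary frequency of 203i cm-1. The path runs in one stage.

Start with the bond between the two carbonyl carbons. The computed ring has C7-C6 measuring 1.56 Å at the reactant end of the path, and the transition state has C7-C6 measuring 2.32 Å at the transition state. The forecast of 2.20 Å for C7-C6 is 0.12 Å shorter than the calculated value and counts as a hit.

Now the amide linkage on the other side of C7. The optimised ring shows N8-C7 measuring 1.39 Å at the reactant end of the path, and the transition state shows N8-C7 measuring 2.15 Å at the transition state. The forecast of 1.68 Å for N8-C7 is 0.47 Å shorter than the calculated value.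

Lengths alone tell you only part of the story, so we turn to bond orders. By bond order is meant the Wiberg bond order in the IAO basis, by charge the IAO charge, at B3LYP-D3(BJ)/def2-SVP. Around the opening ring, the transition state has a bond order of 1.73 for N8-C1 at the transition state, a bond order of 1.47 for C6-C5 and a bond order of 1.14 for C5-C1. The departing fragment has a bond order of 2.35 for C7-O2.

Next look at the motion itself. N8-C7 makes up 38% of the stretching of the two breaking bonds in the imaginary mode, and C7-C6 makes up 62% of the stretching of the two breaking bonds in the imaginary mode.

For the two breaking bonds, the bond order of N8-C7 at the transition state, 0.27, is larger than that of C7-C6, 0.21. The pair shows a synchronicity of 1.00 at the transition state. Now you can ask where the top of the climb lies. N8-C7 stands at 76% of its change in bond order at the transition state, and C7-C6 stands at 77% of its change in bond order. The blind forecast that the transition state would be central does not hold: this is a late transition state.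

That leaves the question you opened with. What follows is electronic energy at ωB97M-V/def2-TZVP on geometries from B3LYP-D3(BJ)/def2-SVP in the gas phase wherever nothing else is named, with each barrier counted from the minimum at the reactant end of the path. For the overall step the calculation arrives at a reaction energy in electronic energy between the minima at the two ends of the path at ωB97M-V/def2-TZVP//B3LYP-D3(BJ)/def2-SVP in the gas phase that comes to 32.0 kcal/mol. The climb to the transition state comes out as a 48.8 kcal/mol barrier in electronic energy above the minimum at the reactant end of the path at ωB97M-V/def2-TZVP//B3LYP-D3(BJ)/def2-SVP in the gas phase. The blind forecast of 36.0 kcal/mol for the barrier in electronic energy above the minimum at the reactant end of the path at ωB97M-V/def2-TZVP//B3LYP-D3(BJ)/def2-SVP in the gas phase lies 12.8 kcal/mol under the calculated value.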